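In the reaction `C[C:7]#[N+:9][CH2-:1].CC/[CH:5]=[CH:2]/C=O>>CC[C@H:5]1[C:7](C)=[N:9][CH2:1][C@@H:2]1C=O`, a methyl group sits on C7, an ethyl group on C5 and a formyl group on C2, while C1 carries two hydrogens. The step drawn here, read from left to right, is a 1,3-dipolar cycloaddition of a nitrile ylide to an alkene. In the nitrile ylide `C[C:7]#[N+:9][CH2-:1]`, C7 is joined to N9 by a triple bond and N9 to C1 by a single bond. N9 bears the formal positive charge, and C1, the methylene end, bears the formal negative charge. C7 carries the methyl group and no hydrogen. The alkene `CC/[CH:5]=[CH:2]/C=O` is also an aldehyde. Its double bond links C5 to C2, each of these two atoms bears one hydrogen, and the ethyl and formyl groups stand trans across that double bond as drawn. The two ends of the ylide, C7 and C1, are the atoms that bind to the alkene carbons. C7-C5 forms between the carbon with the methyl group and the carbon with the ethyl group. C1-C2 forms between the methylene end and the carbon with the formyl group. C5-C2 drops to a single bond. The carbon-nitrogen triple bond of the ylide is drawn as a double bond in the product, and the two formal charges are gone. The carbon-oxygen double bond of the formyl group is drawn alike on both sides. The product `CC[C@H:5]1[C:7](C)=[N:9][CH2:1][C@@H:2]1C=O` has a new five-membered ring of four carbons and one nitrogen. In it, C5 and C2 are stereocentres, each with one hydrogen and its original group. In the transition state, the carbonyl of the formyl group is s-trans to the reacting C5-C2 double bond. Counted from the complex of the two partners: electronic energies, gas phase, geometries from B3LYP-D3(BJ)/def2-SVP throughout. The two molecules first bind to a complex that lies 4.4 kcal/mol below them at M06-2X/def2-TZVP; from the separated molecules the saddle point stands at 1.6 kcal/mol: the barriers here count from the complex, where the climb starts. This step's barrier is 6.0 kcal/mol at M06-2X/def2-TZVP and 6.2 kcal/mol at ωB97M-V/def2-TZVP: it moves by +0.2 kcal/mol. Of its class 193 steps are computed alike: for them that move has a median of 0.0 kcal/mol, and eight of ten lie between -0.3 kcal/mol and +0.5 kcal/mol: this step lies inside that span. Between M06-2X/def2-TZVP and ωB97M-V/def2-TZVP the class's median move is small, 0.0 kcal/mol: on a next step of this class computed alike it is the allowance that counts: 0.5 kcal/mol around the barrier at M06-2X/def2-TZVP with the median added, as in eight of ten or more of these steps. On this step itself 6.0 kcal/mol with the median added gives 6.0 kcal/mol, 0.2 kcal/mol from the 6.2 kcal/mol at ωB97M-V/def2-TZVP: within that allowance; taken as it is, the barrier at M06-2X/def2-TZVP misses that at ωB97M-V/def2-TZVP by 0.2 kcal/mol; this step is itself among the 193 steps counted.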